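Bonds to make and break, read off `C[Se@@:1](=[O:5])[C:2](C)(C)[CH2:4]C#N>>C[Se:1][OH:5].C[C:2](C)=[CH:4]C#N`: H4-O5 forms, H4-C4 breaks, C2-Se1 breaks. As drawn, from left to right, this step is a selenoxide syn elimination. The left side is a single molecule. Se1 carries a methyl group, the oxygen O5 by a drawn double bond, and the carbon C2, and it is drawn as a stereocentre. C2 bears no hydrogen: its four neighbours are two methyl groups, Se1 and C4. C4 is a methylene carbon bearing the cyano group, and H4 is one of its two hydrogens. H4 therefore starts on the carbon next to C2, and O5 starts on the selenium bonded to C2. The right side has two molecules. In the selenium one, O5 now bears the former H4 and is singly bonded to Se1. In the other, C4-C2 rises to a double bond, with two methyl groups on C2 and the cyano group and one hydrogen on C4.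
Both barriers count from the reactant at its lowest located minimum, at B3LYP-D3(BJ)/def2-SVP, with geometries and harmonic frequencies of that level, as an ideal gas at 298.15 K and 1 atm; in this class one molecule passes through the saddle point. To the electronic barrier are added the changes in zero-point energy and thermal enthalpy and the entropy term, which is minus the temperature times the change in entropy. On this step a correction of -3.0 kcal/mol links the electronic barrier, 11.9 kcal/mol, to the barrier in free energy, 8.9 kcal/mol. The median of the corrections over 158 counted steps of this class is -3.6 kcal/mol; between -4.4 kcal/mol and -2.9 kcal/mol lie four of five; the step told here lies inside that range. The class's lesson for a further step: electronic barrier less 3.6 kcal/mol for the barrier in free energy; a margin of 0.8 kcal/mol covered at least four in five counted steps. Tried on this step: 11.9 kcal/mol with 3.6 kcal/mol taken off comes to 8.3 kcal/mol; the calculation gives 8.9 kcal/mol: 0.6 kcal/mol off, inside the margin.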